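Before any number, look at what is drawn in `COc1ccccc1[C:4]1=[CH:2][CH2:1][CH:3]=[CH:9][CH2:6]1`. C1 and C6, the carbons that give up H1 and H6, carry only hydrogen beside their ring bonds. The methoxyphenyl group stands on C4, an alkene carbon bonded directly to C6. C2 and C3, the neighbours of C1, bear hydrogen alone. As drawn, from left to right, this step is a loss of dihydrogen from a cyclohexa-1,4-diene to an arene. What must change? The H1-C1 and C6-H6 bonds break, and H1-H6 forms.

Can the structures alone say how high this step lies? The forecaster pictured H1 and H6 leaving in one move as the ring flattens. It reasoned that two carbon-hydrogen bonds, which it mistook for strong ones though they are doubly allylic and weaker than most, would have to be largely broken before the new bond and the gain of the aromatic ring were realised. The forecaster judged that the methoxyphenyl group would leave the barrier near that of the parent diene because it stood on neither reacting carbon. It expected a release of energy overall, with two carbon-hydrogen bonds traded for one between the hydrogens and a new conjugation between the two rings.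

Any figure needs a convention first. Unless something else is named, an energy here is an electronic energy at ωB97M-V/def2-TZVP on geometries from B3LYP-D3(BJ)/def2-SVP in the gas phase, and a barrier is counted from the reactant at its lowest located minimum. How high, then, is the saddle point? The calculation arrives at a barrier in electronic energy above the reactant at its lowest located minimum at ωB97M-V/def2-TZVP//B3LYP-D3(BJ)/def2-SVP in the gas phase that comes to 49.4 kcal/mol. The blind forecast of 44.0 kcal/mol for the barrier in electronic energy above the reactant at its lowest located minimum at ωB97M-V/def2-TZVP//B3LYP-D3(BJ)/def2-SVP in the gas phase was 5.4 kcal/mol too low. And what separates the two sides of the equation? The computed answer is a reaction energy of 1.2 kcal/mol in electronic energy between the separate, relaxed molecules of the two sides at ωB97M-V/def2-TZVP//B3LYP-D3(BJ)/def2-SVP in the gas phase. The blind forecast of -12.0 kcal/mol for the reaction energy in electronic energy between the separate, relaxed molecules of the two sides at ωB97M-V/def2-TZVP//B3LYP-D3(BJ)/def2-SVP in the gas phase was 13.2 kcal/mol too low.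

Is that first barrier the only figure to quote? Zero-point energy is the vibrational energy that a molecule keeps even at absolute zero. Once it is counted, the step has a barrier in electronic energy with zero-point energy above the reactant at its lowest located minimum at ωB97M-V/def2-TZVP//B3LYP-D3(BJ)/def2-SVP in the gas phase that comes to 44.9 kcal/mol. What about enthalpy? Here one finds a barrier in enthalpy above the reactant at its lowest located minimum at ωB97M-V/def2-TZVP//B3LYP-D3(BJ)/def2-SVP in the gas phase that comes to 44.4 kcal/mol. A careful reader will also ask for free energy, and the calculation supplies a barrier in free energy (harmonic, 1 atm) above the reactant at its lowest located minimum at ωB97M-V/def2-TZVP//B3LYP-D3(BJ)/def2-SVP in the gas phase that comes to 45.7 kcal/mol. Does the standard state matter? With the other choice there stands a barrier in free energy (harmonic, 1 M) above the reactant at its lowest located minimum at ωB97M-V/def2-TZVP//B3LYP-D3(BJ)/def2-SVP in the gas phase that comes to 45.7 kcal/mol. And the low modes? Their separate treatment brings a barrier in free energy (low modes after Grimme, 1 atm) above the reactant at its lowest located minimum at ωB97M-V/def2-TZVP//B3LYP-D3(BJ)/def2-SVP in the gas phase that comes to 45.5 kcal/mol. The same treatment at the other standard state yields a barrier in free energy (low modes after Grimme, 1 M) above the reactant at its lowest located minimum at ωB97M-V/def2-TZVP//B3LYP-D3(BJ)/def2-SVP in the gas phase that comes to 45.5 kcal/mol.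

One question remains: how much hangs on the method used for the energy? With the saddle point and the minima on both sides kept as optimised at B3LYP-D3(BJ)/def2-SVP, the barrier in electronic energy above the reactant at its lowest located minimum in the gas phase comes to 45.8 kcal/mol at B3LYP-D3(BJ)/def2-SVP, 45.9 kcal/mol at PBE0-D3(BJ)/def2-SVP, 45.6 kcal/mol at PBE0-D3(BJ)/def2-TZVP and 49.4 kcal/mol at ωB97M-V/def2-TZVP. Each change can be set against the level of the geometry itself. For the first comparison, in electronic energy in the gas phase, the change from B3LYP-D3(BJ)/def2-SVP to PBE0-D3(BJ)/def2-SVP//B3LYP-D3(BJ)/def2-SVP moves the barrier, counted from the reactant at its lowest located minimum, by 0.1 kcal/mol, which counts as about the same. For the second, in electronic energy in the gas phase, the change from B3LYP-D3(BJ)/def2-SVP to PBE0-D3(BJ)/def2-TZVP//B3LYP-D3(BJ)/def2-SVP moves the barrier, counted from the reactant at its lowest located minimum, by 0.2 kcal/mol, which counts as about the same.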